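How do I follow, bond by bond, what happens when this diazo compound meets this alkyne?

Good question, and the way in is to read the structures slowly. Let us begin at the reactant end of the path, where the two partners stand as drawn, and write the whole change down: `[CH2:6]=[N+:9]=[N-:7].C[C:1]#[C:8]c1ccc(F)cc1>>C[C:1]1=[C:8](c2ccc(F)cc2)[CH2:6][N:9]=[N:7]1`. As drawn, from left to right, this step is a 1,3-dipolar cycloaddition of a diazo compound to an alkyne.

Take the left partner, `[CH2:6]=[N+:9]=[N-:7]`, atom by atom. C6 is a methylene carbon with two hydrogens, and it is joined to N9 by a double bond. N9 carries the positive formal charge and is joined in turn to N7, the terminal nitrogen, which carries the negative formal charge. So the chain of three atoms runs C6, N9, N7, and its two outer atoms are the ones that gain new bonds in the product.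

Now the right partner, `C[C:1]#[C:8]c1ccc(F)cc1`. Its triple bond joins C1 and C8. C1 bears a methyl group and C8 bears the fluorophenyl ring, so the two alkyne carbons carry different groups.

The product, `C[C:1]1=[C:8](c2ccc(F)cc2)[CH2:6][N:9]=[N:7]1`, tells us which bonds must change. Two bonds form, C6-C8 and N7-C1. With them a ring of five atoms closes, running C1, C8, C6, N9, N7. C6-N9 drops to a single bond. C8-C1 is drawn as a triple bond on the left and as a double bond on the right. The methyl group stays on C1 and the fluorophenyl ring stays on C8.

Two conventions come in here. Unless something else is named, barriers are counted from the complex of the two partners and given in electronic energy, in the gas phase, at B3LYP-D3(BJ)/def2-SVP. The charges are IAO charges and the bond orders are of Wiberg's kind, in the IAO basis.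

With that in hand, keep your eye on the atoms C6, C8, N7 and C1, the ends of the two new bonds. Where does the transition state lie? The transition state comes at 31% of the stretch of the path in which the bonds change. Look at C6-C8 and N7-C1 there: at 31% of the stretch of the path in which the bonds change, the electronic energy at B3LYP-D3(BJ)/def2-SVP in the gas phase is 21.5 kcal/mol above the complex of the two partners, with C6-C8 at 2.25 Å (bond order 0.30), N7-C1 at 2.31 Å (0.26).

How high is that saddle point? The calculation finds a barrier of 21.5 kcal/mol in electronic energy above the complex of the two partners at B3LYP-D3(BJ)/def2-SVP in the gas phase. Beside it stands a barrier of 23.0 kcal/mol in electronic energy above the complex of the two partners at ωB97M-V/def2-TZVP//B3LYP-D3(BJ)/def2-SVP in the gas phase.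

How far have the bond changes come there? Judged by how far the bond changes have come at the transition state, 26% on average (under 40% early, over 60% late), the transition state is early; the per cent of the stretch says where it lies on the way, which is another measure. The path runs in one stage.

Follow the path onward now and look again at C6, C8, N7 and C1. At 97% of the stretch of the path in which the bonds change, the electronic energy at B3LYP-D3(BJ)/def2-SVP in the gas phase is 33.6 kcal/mol below the complex of the two partners, with C6-C8 at 1.54 Å (bond order 0.99), N7-C1 at 1.57 Å (0.99). At 97% of that stretch the path is not yet at its end: the energy there lies 14.4 kcal/mol above the minimum at the product end of the path. The calculation gives a reaction energy of -48.0 kcal/mol in electronic energy between the minima at the two ends of the path at B3LYP-D3(BJ)/def2-SVP in the gas phase.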